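`[N-:5]=[N+:8]=[O:9].COCC[C:7]#[CH:2]`

Where do the bonds change here? You will find them in a ring of five reacting atoms at the saddle point: N5, N8, O9, C2 and C7. Here is the reaction as drawn: `[N-:5]=[N+:8]=[O:9].COCC[C:7]#[CH:2]>>COCC[c:7]1[n:5][n:8][o:9][cH:2]1`. The step drawn here, read from left to right, is a 1,3-dipolar cycloaddition of nitrous oxide to an alkyne. What does each molecule bring? In nitrous oxide, N8 stands in the middle with a positive formal charge, N5 is the end with a negative formal charge, and O9 is the other end. The alkyne is terminal: C2 bears one hydrogen, and C7 bears a chain of two methylene groups ending in a methoxy group. The new bonds O9-C2 and N5-C7 close a five-membered ring, in which C2 bears O9 and its hydrogen, and C7 bears N5 and the chain. C2-C7 is no longer a triple bond, and O9-N8 and N8-N5 are no longer the double bonds of nitrous oxide.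
The class here is one where two molecules meet at the saddle point; the barriers stand above the separated molecules, and B3LYP-D3(BJ)/def2-SVP, gas phase, supplied energies, geometries and harmonic frequencies. A barrier with zero-point energy is the electronic barrier plus the change in the energy that vibrations retain at absolute zero. A barrier of 25.2 kcal/mol with zero-point energy stands beside this step's electronic barrier of 24.4 kcal/mol: the correction is +0.8 kcal/mol. 119 steps counted for the class: a median correction of +0.6 kcal/mol, four in five between +0.5 kcal/mol and +0.7 kcal/mol; this step's correction lies over that range. On a further step of the class add 0.6 kcal/mol to the electronic barrier and keep a margin of 0.1 kcal/mol: that held in at least four of five counted steps. The rule's answer for this step is 25.0 kcal/mol, the calculated barrier 25.2 kcal/mol; they part by 0.2 kcal/mol: outside the margin.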